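`COC(=O)[CH-:4][S@@+:7](C)[CH2:9][C:2](OC)=[CH2:6]>>COC(=O)[C@@H:4]([CH2:6][C:2](OC)=[CH2:9])[S:7]C`

`COC(=O)[CH-:4][S@+:7](C)[CH2:9][C:2](F)=[CH2:6]>>COC(=O)[C@H:4]([CH2:6][C:2](F)=[CH2:9])[S:7]C`

Each of the two reactions drawn here, read from left to right, is a [2,3]-sigmatropic rearrangement of an allylic sulfonium or ammonium ylide.

Both reactions share one framework. In each reactant, S7 carries a positive formal charge and three carbon substituents: a methyl group, the carbon C4, which bears a negative formal charge and a methyl ester group, and the allylic methylene C9. C9 is bonded to C2, and C2 is double-bonded to the terminal methylene C6. In the methoxy member and the fluoro member alike, the bond C6-C4 forms and C9-S7 breaks; in the same step C2-C9 rises to a double bond and C6-C2 drops to a single bond. The one group that is changed is the substituent on C2: a methoxy group in the methoxy member, a fluoro group in the fluoro member. C2 is an end of neither the forming bond nor the breaking bond; it stands directly next to C6 and to C9, the two allyl carbons at those bonds. Each product is a neutral thioether. Its stereocentre C4 holds a hydrogen, the methyl ester group, S7 with its methyl group, and C6. C6 is a methylene between C4 and C2, and C9 is the terminal methylene of the new double bond, with the changed group still on C2.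

No structure is optimised anew for the other kind of energy: geometries and harmonic frequencies are those of B3LYP-D3(BJ)/def2-SVP; a barrier means, for both members, the height above the reactant at its lowest located minimum; two barriers that lie 1.0 kcal/mol or less apart count as too close to call; every barrier below is computed at B3LYP-D3(BJ)/def2-SVP in the gas phase; 298.15 K and 1 atm, ideal gas, are the conditions of the free energies.

In electronic energy the calculation gives 9.8 kcal/mol for the methoxy member and 7.1 kcal/mol for the fluoro member; between the two lies a gap of 2.7 kcal/mol, the fluoro member being the lower.

In free energy, the methoxy member has a barrier of 9.5 kcal/mol and the fluoro member one of 6.6 kcal/mol; the gap is 2.9 kcal/mol, and the lower barrier is the fluoro member's.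

The barriers move by -0.3 kcal/mol for the methoxy member and by -0.5 kcal/mol for the fluoro member between electronic energy and free energy: the gap (the fluoro member's barrier less the methoxy member's) goes from -2.7 kcal/mol to -2.9 kcal/mol and so moves by 0.2 kcal/mol.

For the 30 pairs counted in this class, which 38 reactions make up, the sizes of the moves have these medians: 0.7 kcal/mol for a barrier, 0.3 kcal/mol for a gap; for eight of ten gaps the move is 0.6 kcal/mol or less; of the 15 pairs with a called gap in electronic energy the order is the same in free energy for 13, the other way round for none and too close to call for 2; this pair is one of those counted.

If a further pair of this class is in question, the gap in electronic energy carries over to free energy as it is, within 0.6 kcal/mol in eight cases of ten; a single barrier is another matter: its median move, 0.7 kcal/mol, is at least twice the gap's, 0.3 kcal/mol; these numbers are on the change of the kind of energy alone, not on how true the harmonic treatment is.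

For this pair the gap's move is 0.2 kcal/mol: within the 0.6 kcal/mol that covers eight cases of ten; the order of the two holds, with the fluoro member the lower in electronic energy as in free energy.

How often such an estimate holds was counted on some computed cases of the class; for further cases it may hold less often.

Outside that comparison, on the same geometries, the more reliable ωB97M-V/def2-TZVP gives electronic barriers of 19.4 kcal/mol for the methoxy member and 15.5 kcal/mol for the fluoro member.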